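Trifluoromethyl member: `CC[C:8]#[N+:9][CH2-:4].C/[N:5]=[CH:3]/CC(F)(F)F>>CC[C:8]1=[N:9][CH2:4][N:5](C)[C@@H:3]1CC(F)(F)F`

Difluoromethyl member: `CC[C:8]#[N+:9][CH2-:4].C/[N:5]=[CH:3]/CC(F)F>>CC[C:8]1=[N:9][CH2:4][N:5](C)[C@H:3]1CC(F)F`

The two reactions shown share their class: either one, taken from left to right as drawn, is a 1,3-dipolar cycloaddition of a nitrile ylide to an imine.

Same in both members: the left-hand side holds two molecules, the nitrile ylide and an imine. In the ylide, an ethyl group sits on C8, C8 is triple-bonded to N9, and N9 is joined to the methylene end C4; N9 bears the formal plus charge and C4 the formal minus. In the imine, N5 carries a methyl group and is double-bonded to C3. The right-hand side of each reaction is one molecule with a five-membered ring. Read round that ring, the atoms are C8, N9, C4, N5, C3. Two bonds are new there: C8-C3 forms and C4-N5 forms. C3-N5 drops to a single bond. The ylide's triple bond stands as a carbon-nitrogen double bond in the ring, and the formal charges are gone. No bond is lost outright. The one change between the trifluoromethyl member and the difluoromethyl member is a single fluorine on the side chain of C3: a hydrogen takes its place in the difluoromethyl member. On both sides of each reaction C3 carries a methylene, and that methylene carries the trifluoromethyl group or the difluoromethyl group. The changed group sits one carbon off C3, an atom whose bonds change, and stands on no such atom itself.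

Structures are not part of the comparison: reactants and products are the gas-phase ones in both media; the level B3LYP-D3(BJ)/def2-SVP and electronic energy are common to the four reaction energies; which member has the lower, that is the more negative, reaction energy is said only for differences above 1.0 kcal/mol; for both members the reaction energy is taken between the separate, relaxed molecules of the two sides, right-hand side less left-hand side.

The trifluoromethyl member has a reaction energy of -63.1 kcal/mol in the gas phase, the difluoromethyl member one of -65.3 kcal/mol: the difluoromethyl member is lower in reaction energy by 2.2 kcal/mol.

For the reaction energy in a conductor-like polarizable continuum model of toluene the calculation returns -62.3 kcal/mol for the trifluoromethyl member and -64.4 kcal/mol for the difluoromethyl member, so that the difluoromethyl member lies 2.1 kcal/mol lower.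

Run the difluoromethyl member's reaction forwards and the trifluoromethyl member's backwards, on paper: the energy of that exchange is the difluoromethyl member's reaction energy less the trifluoromethyl member's.

From the gas phase to the conductor-like model of toluene, +0.8 kcal/mol is the shift of the trifluoromethyl member's reaction energy and +0.9 kcal/mol that of the difluoromethyl member's; with its sign, the difference is -2.2 kcal/mol before and -2.1 kcal/mol after the change, 0.1 kcal/mol apart.

Within the class (41 counted pairs from 41 reactions), signs aside, the median is 0.9 kcal/mol for a reaction energy's shift and 0.2 kcal/mol for a difference's change, and 0.3 kcal/mol bounds the change in eight pairs out of ten; a lower member can be named in the gas phase in 35 pairs: in the conductor-like model of toluene the same member is lower in 35, the other in none, and the call is too close in none; this pair was itself counted.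

If a further pair from the class is to be judged, the difference in the gas phase is kept as the estimate in the conductor-like model of toluene, with 0.3 kcal/mol either way covering eight cases out of ten; the ranking is kept in 35 of 35 ranked pairs; the 0.2 kcal/mol of a difference compares with 0.9 kcal/mol for a reaction energy on its own: at least double; the accuracy of the continuum model is not what these counts test.

The rule, applied to this pair, misses by 0.1 kcal/mol, within the 0.3 kcal/mol allowed; in the gas phase as in the conductor-like model of toluene, the lower reaction energy belongs to the difluoromethyl member.

How often such an estimate holds was counted on some computed cases of the class; for further cases it may hold less often.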